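`FC(F)(F)c1cccc(-[c:11]2[n:9][n:7][cH:10][n:2][n:1]2)c1.C[C:8]#[CH:4]`

C11 of `FC(F)(F)c1cccc(-[c:11]2[n:9][n:7][cH:10][n:2][n:1]2)c1` carries a trifluoromethylphenyl group, and C10 carries hydrogen. The ring holds four nitrogen atoms and two carbon atoms, six atoms in all. In `[CH:4]#[C:8]C`, the triple bond joins C8, which bears a methyl group, to C4, which bears hydrogen. The reaction as drawn is `FC(F)(F)c1cccc(-[c:11]2[n:9][n:7][cH:10][n:2][n:1]2)c1.C[C:8]#[CH:4]>>C[C:8]1=[CH:4][C@:11]2(c3cccc(C(F)(F)F)c3)[N:9]=[N:7][C@H:10]1[N:2]=[N:1]2`. As drawn, from left to right, this step is a Diels-Alder reaction of an azine with an alkyne. Two new bonds form, C11-C4 and C10-C8. C4-C8 is drawn triple on the left and double in `C[C:8]1=[CH:4][C@:11]2(c3cccc(C(F)(F)F)c3)[N:9]=[N:7][C@H:10]1[N:2]=[N:1]2`, where N1-N2 and N9-N7 are drawn as double bonds.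

The forecaster reasoned that nothing would break here; it concluded that the path would run in one stage without an intermediate. For the barrier, the forecaster judged that an unactivated alkyne would be a poor partner for this ring, and it thought that one mildly withdrawing aryl group would help only a little. The forecaster argued that a strongly exothermic step should have a transition state that is not late, and it concluded that the transition state would be central. The forecaster thought that the aryl group would make C11 the more electrophilic ring carbon. It reasoned that the methyl group would push electron density toward C4, and it inferred that C4 would be the more nucleophilic alkyne carbon. The forecaster concluded that C11 and C4 would be the best match; it expected C11-C4 to change before C10-C8.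

From here on, unless the sentence names something else, read every energy as electronic energy at B3LYP-D3(BJ)/def2-SVP in the gas phase and every barrier as measured from the complex of the two partners. By bond order is meant the Wiberg bond order in the IAO basis. The pairs to watch are C11 with C4 and C10 with C8. 3% into the stretch of the path in which the bonds change, the electronic energy at B3LYP-D3(BJ)/def2-SVP in the gas phase stands at 10.9 kcal/mol above the complex of the two partners; C11-C4 is 2.56 Å long (bond order 0.06), C10-C8 is 2.61 Å long (0.06).

How many stages does the path have? The blind forecast that the path would run in one stage holds: the path has a single stage.

Where does the transition state lie? The transition state is reached at 44% of the stretch of the path in which the bonds change. For C11-C4 and C10-C8 at that saddle point, 44% into the stretch of the path in which the bonds change, the electronic energy at B3LYP-D3(BJ)/def2-SVP in the gas phase stands at 21.8 kcal/mol above the complex of the two partners; C11-C4 is 2.17 Å long (bond order 0.33), C10-C8 is 2.14 Å long (0.34). The blind forecast that the transition state would be central does not hold: early or late is judged here by the bond orders: on average the two forming bonds have come 33% of their way at the transition state (early under 40%, late over 60%), which makes it early; the place on the way, in per cent of the stretch, is a second measure.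

Do C11-C4 and C10-C8 change together or one after the other? At the transition state, C10-C8 and C11-C4 are about equally far along. Along the stretch, C11-C4 reaches half of its change at 57% of the stretch of the path in which the bonds change, and C10-C8 reaches half of its change at 55% of that stretch. On the sequence, the blind forecast that C11-C4 would change before C10-C8 along the path stays open: the calculation does not settle it.

How high is the saddle point? It carries a 22.8 kcal/mol barrier above the complex of the two partners, in electronic energy at ωB97M-V/def2-TZVP//B3LYP-D3(BJ)/def2-SVP in the gas phase. On the path itself the climb comes out as a 21.8 kcal/mol barrier above the complex of the two partners, in electronic energy at B3LYP-D3(BJ)/def2-SVP in the gas phase. The blind forecast of 24.0 kcal/mol for the barrier in electronic energy above the complex of the two partners at B3LYP-D3(BJ)/def2-SVP in the gas phase proved 2.2 kcal/mol too high.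

At 44% of the stretch of the path in which the bonds change, the path is not yet at its end: the energy there lies 49.4 kcal/mol above the minimum at the product end of the path. The step carries a -27.6 kcal/mol reaction energy between the minima at the two ends of the path, in electronic energy at B3LYP-D3(BJ)/def2-SVP in the gas phase.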